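What the forecaster had: the structures, the bonds that change, the level, the medium and the question. What it lacked: every number of the calculation, so no energy, no length and no charge. Writing this in that order on purpose, reasoning first and numbers afterwards.

The step as drawn: `[CH:4]#[N+:2][CH2-:8].C1COC([C:5]#[CH:3])O1>>C1COC([C:5]2=[CH:3][CH2:8][N:2]=[CH:4]2)O1`.

As drawn, from left to right, this step is a 1,3-dipolar cycloaddition of a nitrile ylide to an alkyne.

Partner A is `[CH:4]#[N+:2][CH2-:8]`, which bears N2, C4 and C8, and partner B is `[CH:3]#[C:5]C1OCCO1`, which bears C3 and C5.

Reading partner A off the drawing: C4 carries one hydrogen and is triple-bonded to N2, and N2 is joined to the methylene end C8. N2 has the formal plus charge, and C8 has the formal minus charge. In partner B, C5 and C3 share the triple bond. C3 carries only hydrogen, while C5 carries the substituent. That substituent is a five-membered ring with two oxygens. Two bonds form, C4-C5 and C8-C3. The product holds a new five-membered ring with one nitrogen.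

Now the forecast, kept short. The forecaster reasoned that the highest occupied orbital of partner A should lie high and sit mainly on C8, but it was probably mistaken about C8, since in a simple nitrile ylide that orbital is usually largest on the nitrile carbon, here C4. It reasoned that the lowest unoccupied orbital of partner B should have its larger coefficient on C3, because the two oxygens should polarize the triple bond. The forecaster concluded that C8 attacking C3 should be the main interaction. C8-C3 was expected to be the shorter forming bond at the saddle point, and C4-C5 was expected to be the longer one. The forecaster reasoned that a nucleophilic dipole and a small orbital gap should keep the intrinsic barrier low. It thought that the weak binding of the complex should add to the climb from that point. The forecaster judged that the dipole should be only slightly bent at the saddle point and that the alkyne should be hardly deformed. It concluded that the transition state should lie early along the path.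

Energies next. For these notes, energies are given in electronic energy at ωB97M-V/def2-TZVP//B3LYP-D3(BJ)/def2-SVP in the gas phase, unless something else is named, and a barrier is counted from the complex of the two partners. The climb comes out as a 9.5 kcal/mol barrier in electronic energy above the complex of the two partners at ωB97M-V/def2-TZVP//B3LYP-D3(BJ)/def2-SVP in the gas phase. The blind forecast of 8.0 kcal/mol for the barrier in electronic energy above the complex of the two partners at ωB97M-V/def2-TZVP//B3LYP-D3(BJ)/def2-SVP in the gas phase came out 1.5 kcal/mol too low, which counts as a hit. The step as a whole carries a -95.1 kcal/mol reaction energy in electronic energy between the minima at the two ends of the path at ωB97M-V/def2-TZVP//B3LYP-D3(BJ)/def2-SVP in the gas phase.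

On to the frontier orbitals. Partner A has the HOMO of partner A at -5.8 eV at B3LYP-D3(BJ)/def2-SVP and the LUMO of partner A at -0.5 eV at B3LYP-D3(BJ)/def2-SVP. Partner B has the HOMO of partner B at -7.3 eV at B3LYP-D3(BJ)/def2-SVP and the LUMO of partner B at 0.6 eV at B3LYP-D3(BJ)/def2-SVP. The gap from the HOMO of partner A to the LUMO of partner B at B3LYP-D3(BJ)/def2-SVP, 6.4 eV, is smaller than the gap from the HOMO of partner B to the LUMO of partner A at B3LYP-D3(BJ)/def2-SVP, 6.9 eV.

Before any charge or bond order, a note on definitions: the charges are IAO charges and the bond orders are of Wiberg's kind, in the IAO basis, at B3LYP-D3(BJ)/def2-SVP. Partner A has given up 0.11 e of charge at the transition state, and partner B has taken up 0.11 e of charge at the transition state. Atom by atom, partner A shows a charge of -0.21 e on C4 at the reactant end of the path and a charge of -0.11 e on C4 at the transition state. Its methylene end has a charge of -0.28 e on C8 at the reactant end of the path and a charge of -0.24 e on C8 at the transition state. On partner B, the calculation assigns a charge of -0.06 e on C5 at the reactant end of the path and a charge of -0.08 e on C5 at the transition state. Its terminal carbon has a charge of -0.21 e on C3 at the reactant end of the path and a charge of -0.25 e on C3 at the transition state.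

Then the geometry. The optimised saddle point has a C4-C5 distance of 2.40 Å. The forecast of 2.55 Å for C4-C5 came out 0.15 Å too long, which counts as a hit. Across the ring being made, the structure has a C8-C3 distance of 2.54 Å. The forecast of 2.25 Å for C8-C3 came out 0.29 Å too short. C4-C5 at the transition state, 2.40 Å, is shorter than C8-C3, 2.54 Å. The forecast that C8-C3 would be the shorter forming bond does not hold. For scale, the product has a C4-C5 distance of 1.48 Å at the product end of the path and a C8-C3 distance of 1.50 Å.

Bond orders say how much of each bond exists at that point. The bond order of C4-C5 at the transition state, 0.20, and that of C8-C3, 0.20, are about the same. Two bonds of the reactants also change as drawn, with N2-C4 and C5-C3 going from triple to double, while N2-C8, though drawn single on both sides, carries a computed change; the saddle point has C5-C3 with a bond order of 2.65 at the transition state and N2-C8 with a bond order of 1.49. At the transition state, C8-C3 and C4-C5 are about equally far along. Along the path the bonds change in one stage.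

How far along is the step at its saddle point? The two forming bonds have made 19% of their change in bond order on average at the transition state. The blind forecast that the transition state would be early holds: the transition state is early.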